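The forecaster saw the drawn structures, the two changing bonds, the level and the medium. It saw no number from the calculation. I begin from that same drawing.

`C([CH2:4][Br:9])CC[N:5]1C[C@H]2[C@@H]([C@H]2C1)CNc1nc(-c2ccccn2)cs1>>[Br-:9].[N+:5]12(CCC[CH2:4]2)C[C@@H]2[C@H](C1)[C@H]2CNc1scc(-c2ncccc2)n1`

The drawing shows a ring closure in which an amine expels bromide from its own chain.

I read the reactant first. N5 is a neutral ring nitrogen with three carbon neighbours. A chain of four carbons runs from N5 to C4, and C4 carries Br9. Now the other side of the arrow. C4-N5 forms. Br9-C4 breaks. The product holds a new five-membered ring around a positively charged nitrogen, and bromide stands beside it as an anion. That is all the drawing gives me. So I turn to what the forecaster made of it.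

The forecaster reasoned that charge would separate in the gas phase. It expected only the attraction between the ammonium centre and the departing bromide to offset that cost. The forecaster thought the four-carbon tether would help by holding the nitrogen close to C4. Few chain rotors should freeze, the forecaster argued. The ring closure should add only a small cost. The forecaster judged the trialkylamine nitrogen a fairly good nucleophile. From these opposing terms the forecaster inferred one figure for the free energy barrier.

For the two lengths, the forecaster reasoned that gas-phase charge separation would need a late departure of bromide. It expected Br9-C4 to be strongly stretched at the saddle point. C4-N5 should be well developed there, and the forecaster thought it would stay clearly longer than a finished ammonium bond.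

I commit to those items and open the calculation.

The source of the energies and geometries is OrbMol v2, which is a neural network potential.

The scale is gas-phase free energy (low modes after Grimme, 298 K, 1 atm), from the path's first minimum.

The step comes out with a reaction energy of -5.3 kcal/mol, between the minima at either end, the products lying together as an ion pair.

How high is the climb? The calculation gives a barrier of 23.9 kcal/mol. The blind forecast of 23.0 kcal/mol for the barrier was 0.9 kcal/mol too low. The path was traced from one starting conformer.

Now the bonds. GFN2-xTB provided the Wiberg bond orders. The saddle point shows C4-N5 with a bond order of 0.32 in the transition structure and Br9-C4 with a bond order of 0.57.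

I take the lengths one bond at a time, with the breaking bond as my next question. The reactant has Br9-C4 measuring 1.95 Å at the reactant end. The saddle point has Br9-C4 of length 2.48 Å in the transition state. The guess of 2.60 Å for Br9-C4 lay 0.12 Å too long.

One bond remains, the new one. The product has a C4-N5 separation of 1.50 Å at the product end of the path. The saddle point has C4-N5 at 2.02 Å at the saddle. The guess of 2.05 Å for C4-N5 lay 0.03 Å too long. The potential was fitted to ωB97M-V in def2-TZVPD.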